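Start with the drawn structures. The diazo partner `CC[C:7](C)=[N+:6]=[N-:4]` has a methyl and an ethyl group on C7, and its chain runs C7, N6, N4. The alkyne `C[C:1]#[C:8]c1cccnc1` has a methyl group on C1 and a 3-pyridyl ring on C8. The other alkyne, `CC(=O)OC[C:8]#[C:1]C`, has the same methyl group on C1 and an acetoxymethyl group on C8.

As drawn, the 3-pyridyl reaction is `CC[C:7](C)=[N+:6]=[N-:4].C[C:1]#[C:8]c1cccnc1>>CC[C@@:7]1(C)[N:6]=[N:4][C:8](c2cccnc2)=[C:1]1C` and the acetoxymethyl reaction is `CC[C:7](C)=[N+:6]=[N-:4].CC(=O)OC[C:8]#[C:1]C>>CC[C@:7]1(C)[N:6]=[N:4][C:8](COC(C)=O)=[C:1]1C`. In both, C7-C1 and N4-C8 are the two new bonds, and they close a ring of five atoms. The drawn product ring holds an N6-N4 double bond and a C1-C8 double bond, with C7 as its saturated carbon. The one change is the group on C8, and it sits directly on an atom that gains a bond.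

The forecaster expected the barrier to fall as the alkyne became a better acceptor of density from the diazo partner. The forecaster reasoned that a 3-pyridyl ring in conjugation with the triple bond would make a better acceptor. It reasoned that the ring would also spread out density arriving at C8. The acetoxymethyl group was thought to be insulated from the triple bond by its saturated carbon. Its ester was thought to pull only weakly. That alkyne should then behave like one with two plain alkyl groups. The forecaster expected the 3-pyridyl member to have the lower barrier, and it guessed a size for the gap.

The level is ωB97M-V/def2-TZVP//B3LYP-D3(BJ)/def2-SVP in the gas phase, the energies are given in electronic energy and a barrier is counted from the separated molecules, unless something else is named. The blind forecast that the 3-pyridyl member would have the lower barrier does not hold: the barrier in electronic energy above the separated molecules at ωB97M-V/def2-TZVP//B3LYP-D3(BJ)/def2-SVP in the gas phase for the 3-pyridyl member, 13.4 kcal/mol, is higher than that for the acetoxymethyl member, 11.2 kcal/mol. As for the size of the gap, the blind forecast of 2.5 kcal/mol for the gap by which the 3-pyridyl member would lie below the other, both barriers taken in electronic energy above the separated molecules at ωB97M-V/def2-TZVP//B3LYP-D3(BJ)/def2-SVP in the gas phase, came out 4.7 kcal/mol too large. Going from the acetoxymethyl group to the 3-pyridyl group on C8, the barrier in electronic energy above the separated molecules at ωB97M-V/def2-TZVP//B3LYP-D3(BJ)/def2-SVP in the gas phase of the 3-pyridyl member lies 2.2 kcal/mol above that of the acetoxymethyl member.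

Now the two saddle points. The group stands on C8. The bond to ask about next is N4-C8, and here N4-C8 at the transition state of the 3-pyridyl member, 2.36 Å, is longer than that bond at the transition state of the acetoxymethyl member, 2.32 Å. Both new bonds can be read off each optimised structure: the 3-pyridyl member has 2.29 Å for C7-C1 and 2.36 Å for N4-C8 at the transition state of the 3-pyridyl member. The acetoxymethyl member has 2.30 Å for C7-C1 and 2.32 Å for N4-C8 at the transition state of the acetoxymethyl member.

C7-C1 is the other new bond, and progress along both bonds needs a definition. Here, by bond order is meant the Wiberg bond order in the IAO basis, at B3LYP-D3(BJ)/def2-SVP. With that in hand, the two members are about the same in the C7-C1 distance, the mean share of their change in bond order that the two forming bonds have made and the synchronicity, all at the transition state. On the place of the saddle point along the path, the transition state is early in both members.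

Where the step ends comes next: the reaction energy in electronic energy between the separate, relaxed molecules of the two sides at ωB97M-V/def2-TZVP//B3LYP-D3(BJ)/def2-SVP in the gas phase for the 3-pyridyl member, -60.1 kcal/mol, is higher than that for the acetoxymethyl member, -63.3 kcal/mol.

The barriers can be looked at once more with the method behind the geometries. The barrier in electronic energy above the separated molecules at B3LYP-D3(BJ)/def2-SVP in the gas phase for the acetoxymethyl member, 8.1 kcal/mol, is lower than that for the 3-pyridyl member, 10.4 kcal/mol.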